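In `[CH:8]#[N+:9][NH-:1].CC(=O)[C:7](C)=[CH2:6]>>CC(=O)[C@@:7]1(C)[NH:1][N:9]=[CH:8][CH2:6]1`, C7 carries a methyl group and an acetyl group, C6 is a methylene end with two hydrogens, and in the other molecule C8 and N1 each carry one hydrogen. The step drawn here, read from left to right, is a 1,3-dipolar cycloaddition of a nitrile imine to an alkene. The nitrile imine `[CH:8]#[N+:9][NH-:1]` is a chain of three heavy atoms, C8, N9 and N1: C8 is joined to N9 by a triple bond, N9 bears a formal positive charge and no hydrogen, and N1 bears a formal negative charge. The alkene `[CH2:6]=[C:7](C)C(C)=O` has its double bond between C6 and C7, and the carbonyl carbon of the acetyl group is bonded directly to C7. Two bonds form in this step: C8-C6 joins the carbon end of the nitrile imine to the methylene end of the alkene, and N1-C7 joins the negatively charged nitrogen to the substituted alkene carbon. C6-C7 drops to a single bond, and C8-N9 drops from a triple to a double bond. The formal charges on N9 and N1 are gone in the product. The acetyl group and the methyl group on C7 take part in none of these bond changes. In the calculated transition state, where the acetyl group's carbonyl is s-cis to the reacting C6-C7 double bond, the reacting atoms form a ring of five atoms. The product `CC(=O)[C@:7]1(C)[CH2:6][CH:8]=[N:9][NH:1]1` is a five-membered ring holding both new bonds: C7, now a stereocentre, bears the methyl group, the acetyl group, N1 and C6, C6 is a ring methylene, and C8 and N1 each keep their hydrogen. Both barriers are electronic energies in the gas phase, counted from the complex of the two partners, on geometries from B3LYP-D3(BJ)/def2-SVP. From the separated molecules this step's barrier at M06-2X/def2-TZVP reads 5.2 kcal/mol; they first bind to a complex 4.2 kcal/mol below them, and from that complex the barriers here are counted. From M06-2X/def2-TZVP to ωB97M-V/def2-TZVP this step's barrier goes from 9.4 kcal/mol to 8.6 kcal/mol: by -0.8 kcal/mol. Among the 285 steps of its class computed alike the median move is -1.0 kcal/mol; between -1.4 kcal/mol and -0.5 kcal/mol lie eight of ten: this step lies inside that span. A next step of this class computed alike: its barrier at M06-2X/def2-TZVP plus the class's median, give or take 0.5 kcal/mol, is what to expect at ωB97M-V/def2-TZVP: it held in eight of ten or more of these steps. This step's own sum, 8.4 kcal/mol, misses its barrier at ωB97M-V/def2-TZVP by 0.2 kcal/mol: within the allowance; without the median added the miss is 0.8 kcal/mol; this step is itself among the 285 steps counted.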